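`c1csc([C:9]#[CH:3])c1.C[BH:6]C`

Read as drawn, the alkyne carries a thienyl ring on its internal carbon C9, attached at the ring position next to sulfur, while the terminal carbon C3 bears one hydrogen. The other partner is a borane with two methyl groups on B6 and a single hydrogen, H6. The step as drawn is `c1csc([C:9]#[CH:3])c1.C[BH:6]C>>C[B:6](C)/[CH:3]=[CH:9]/c1cccs1`. As drawn, from left to right, this step is a hydroboration of an alkyne by a free monomeric borane, boron and hydrogen adding to one side over four centres. The new bonds are C3-B6 and C9-H6, and the bond B6-H6 breaks. C3-C9 is drawn triple on the left and double on the right.

The forecaster pictured a concerted motion of all four centres. The forecaster judged boron to be strongly electrophilic here. The forecaster reasoned that the empty boron orbital would engage the terminal carbon C3. That end of the alkyne should offer easy approach. C3 should also bear the greater electron density as the alkyne polarizes. Positive character developing on C9 should be stabilised through conjugation with the adjacent thienyl ring. The transition state should therefore be reached easily from the complex.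

For the energy of the whole step, the forecaster reasoned that a carbon-carbon pi bond and a boron-hydrogen bond would be traded for a strong carbon-boron bond and a carbon-hydrogen bond. It reasoned that conjugation between the vinyl unit and the thienyl ring should add to the release, and that pi donation into boron should add further.

The first question is how high the saddle point stands. What follows is electronic energy at ωB97M-V/def2-TZVP on geometries from B3LYP-D3(BJ)/def2-SVP in the gas phase wherever nothing else is named, with each barrier counted from the complex of the two partners. For the climb out of the complex, the calculation finds a barrier in electronic energy above the complex of the two partners at ωB97M-V/def2-TZVP//B3LYP-D3(BJ)/def2-SVP in the gas phase that comes to 7.2 kcal/mol. The blind forecast of 9.0 kcal/mol for the barrier in electronic energy above the complex of the two partners at ωB97M-V/def2-TZVP//B3LYP-D3(BJ)/def2-SVP in the gas phase came out 1.8 kcal/mol too high, which counts as a hit.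

One saddle point can carry several such numbers, each correct for its own kind of energy. Zero-point motion brings a barrier in electronic energy with zero-point energy above the complex of the two partners at ωB97M-V/def2-TZVP//B3LYP-D3(BJ)/def2-SVP in the gas phase that comes to 8.1 kcal/mol. The next kind yields a barrier in enthalpy above the complex of the two partners at ωB97M-V/def2-TZVP//B3LYP-D3(BJ)/def2-SVP in the gas phase that comes to 6.8 kcal/mol. Thermal terms in the harmonic treatment then give a barrier in free energy (harmonic, 1 atm) above the complex of the two partners at ωB97M-V/def2-TZVP//B3LYP-D3(BJ)/def2-SVP in the gas phase that comes to 11.3 kcal/mol. The treatment of the low modes leads to a barrier in free energy (low modes after Grimme, 1 atm) above the complex of the two partners at ωB97M-V/def2-TZVP//B3LYP-D3(BJ)/def2-SVP in the gas phase that comes to 10.0 kcal/mol.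

The standard state names the reference to which a free energy is tied: a fixed pressure for a gas, a fixed concentration for dissolved species. On the concentration reference, the harmonic treatment gives a barrier in free energy (harmonic, 1 M) above the complex of the two partners at ωB97M-V/def2-TZVP//B3LYP-D3(BJ)/def2-SVP in the gas phase that comes to 11.3 kcal/mol. The low-mode treatment on that reference gives a barrier in free energy (low modes after Grimme, 1 M) above the complex of the two partners at ωB97M-V/def2-TZVP//B3LYP-D3(BJ)/def2-SVP in the gas phase that comes to 10.0 kcal/mol.

There remains the place where the step leads. The path ends with a reaction energy in electronic energy between the minima at the two ends of the path at B3LYP-D3(BJ)/def2-SVP in the gas phase that comes to -52.7 kcal/mol. The same two minima show a reaction energy in electronic energy between the minima at the two ends of the path at ωB97M-V/def2-TZVP//B3LYP-D3(BJ)/def2-SVP in the gas phase that comes to -49.2 kcal/mol. As to the energy of the whole step, the blind forecast of -36.0 kcal/mol for the reaction energy in electronic energy between the minima at the two ends of the path at ωB97M-V/def2-TZVP//B3LYP-D3(BJ)/def2-SVP in the gas phase came out 13.2 kcal/mol too high.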